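Look at the groups that sit around the reacting atoms in this reaction: `C[N+:9](C)([CH2:2][CH3:7])[CH-:3][c:6]1ccccc1F>>[CH2:7]=[CH2:2].C[N:9](C)[CH2:3][c:6]1ccccc1F`. The step drawn here, read from left to right, is an alpha',beta elimination of a free ammonium ylide over five centres, the ylide carbon taking the beta hydrogen, giving an alkene and a tertiary amine. What do you have on the left? One molecule, `[CH3:7][CH2:2][N+:9](C)(C)[CH-:3][c:6]1ccccc1F`, with a formal positive charge on N9 and a formal negative charge on C3, two atoms bonded to each other. N9 carries two methyl groups and an ethyl group, whose carbon C2 is bonded to N9 and whose end carbon C7 holds H7. C3 carries one hydrogen and the aryl ring through C6, and that ring has a fluorine on the carbon next to C6. Which bonds change? H7 passes from C7 to C3: H7-C7 breaks and H7-C3 forms. C2-N9 breaks as well, and C7-C2 rises to a double bond. What comes out on the right? Two molecules: ethene, `[CH2:7]=[CH2:2]`, and `C[N:9](C)[CH2:3][c:6]1ccccc1F`, in which N9 carries no formal charge and C3 holds two hydrogens, the former H7 among them. No structure was relaxed in a solvent model: each such model acts on the gas-phase geometries as they are; every barrier is taken from the reactant at its lowest located minimum; the level is B3LYP-D3(BJ)/def2-SVP throughout, and the kind of energy is electronic. In a conductor-like polarizable continuum model of acetonitrile this step's barrier is 15.8 kcal/mol; in the SMD (solvation model based on density) continuum model of acetonitrile it is 17.3 kcal/mol; that makes a shift of +1.5 kcal/mol. Looking at all 35 counted steps of this class, the shifts centre on a median of +1.5 kcal/mol, with eight of ten inside +1.0 kcal/mol to +1.7 kcal/mol; this step belongs to those counted and lies within that span. Where a further step of this class comes in, the class's rule gives that step's barrier in the SMD model of acetonitrile as the one in the conductor-like model of acetonitrile plus 1.5 kcal/mol, plus or minus 0.5 kcal/mol (so far does the span reach from its median); what the margin covers is the shift's spread among the counted steps, not a model's error. For the step at hand, 15.8 kcal/mol plus 1.5 kcal/mol gives 17.3 kcal/mol, the very value computed in the SMD model of acetonitrile, to the tenth; had nothing been added, 1.5 kcal/mol would lie between the two.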